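Two bonds have to be made, and you can find them in this reaction: `CN(C)C(=O)[CH:1]=[N+:9]=[N-:3].CCOC[C:6]#[CH:5]>>CCOC[C:6]1=[CH:5][C@@H:1](C(=O)N(C)C)[N:9]=[N:3]1`. They are C1-C5 and N3-C6. What about bonds to break? As drawn, no bond has to break outright, and no atom leaves either partner. What does change? C1-N9 drops to a single bond, and C5-C6, a triple bond on the left, is a double bond on the right. N9-N3 is drawn as a double bond on both sides.

Which atoms are these? C1 is the carbon of the diazo group, and it carries the dimethylamide group and one hydrogen. N9 is the middle nitrogen, with the formal plus charge, and N3 is the end nitrogen, with the formal minus charge. On the other partner, C5 is the terminal alkyne carbon with its hydrogen, and C6 carries the ethoxymethyl group. So C1 joins C5 and N3 joins C6, and a ring of five atoms closes: C1, C5, C6, N3, N9.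

The step drawn here, read from left to right, is a 1,3-dipolar cycloaddition of a diazo compound to an alkyne.

What do you watch on the way? You watch two distances, C1-C5 and N3-C6, and the energy. You need two conventions for that. Unless the sentence names something else, read every energy as electronic energy at B3LYP-D3(BJ)/def2-SVP in the gas phase and every barrier as measured from the complex of the two partners. Also, the bond orders are of Wiberg's kind, in the IAO basis.

Where does the transition state lie? The transition state lies at 30% of the stretch of the path in which the bonds change. Look at C1-C5 and N3-C6 at that spot: at 30% of the stretch of the path in which the bonds change, the electronic energy at B3LYP-D3(BJ)/def2-SVP in the gas phase is 16.8 kcal/mol above the complex of the two partners, with C1-C5 at 2.19 Å (bond order 0.33), N3-C6 at 2.35 Å (0.25). At the transition state the reacting atoms form a ring of five atoms, and the arrangement is s-trans: the carbonyl oxygen of the group on C1 stands on the side of its bond to C1 away from the double bond C1-N9.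

How high is the climb? In the calculation it comes out as a barrier that comes to 16.8 kcal/mol above the complex of the two partners, in electronic energy at B3LYP-D3(BJ)/def2-SVP in the gas phase. Beside it stands a barrier that comes to 19.5 kcal/mol above the complex of the two partners, in electronic energy at ωB97M-V/def2-TZVP//B3LYP-D3(BJ)/def2-SVP in the gas phase.

And how far have the two new bonds come at that point? At the transition state the two forming bonds stand, on average, at 27% of their change in bond order; under 40% counts as early and over 60% as late, so it is early; the per cent of the stretch measures something else, the place on the way. The path runs in one stage.

Now follow the path on and read C1-C5 and N3-C6 once more: at 99% of the stretch of the path in which the bonds change, the electronic energy at B3LYP-D3(BJ)/def2-SVP in the gas phase is 35.1 kcal/mol below the complex of the two partners, with C1-C5 at 1.53 Å (bond order 1.01), N3-C6 at 1.54 Å (1.00). At 99% of that stretch the path is not yet at its end: the energy there lies 11.9 kcal/mol above the minimum at the product end of the path. The calculation gives a reaction energy that comes to -47.0 kcal/mol between the minima at the two ends of the path, in electronic energy at B3LYP-D3(BJ)/def2-SVP in the gas phase.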